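The azide `N#CC[N:1]=[N+:5]=[N-:8]` carries a cyanomethyl group on N1, N5 stands in the middle of the nitrogen chain, and N8 at the other end bears no substituent. The alkene `CCOC(=O)[CH:4]=[C:6](C)C` has an ethoxycarbonyl group and one hydrogen on C4, and two methyl groups on C6. The double bond joins these two carbons.

In how many ways can the two molecules meet? Each end of the nitrogen chain can go to either end of the double bond, and the product in each case holds a ring of five atoms. One orientation is `N#CC[N:1]=[N+:5]=[N-:8].CCOC(=O)[CH:4]=[C:6](C)C>>CCOC(=O)[C@H:4]1[N:8]=[N:5][N:1](CC#N)[C:6]1(C)C`: N1-C6 forms and N8-C4 forms, and this is the path with the ethoxycarbonyl-bearing carbon at terminal nitrogen. The other orientation is `N#CC[N:1]=[N+:5]=[N-:8].CCOC(=O)[CH:4]=[C:6](C)C>>CCOC(=O)[C@H:4]1[N:1](CC#N)[N:5]=[N:8][C:6]1(C)C`: N1-C4 forms and N8-C6 forms, and this is the path with the ethoxycarbonyl-bearing carbon at substituted nitrogen. In each of them C4-C6 drops to a single bond, and N1-N5 drops to a single bond.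

What would one expect from the structures alone? The forecaster reasoned that the ester group would pull electron density away and make C6 the electrophilic end of the double bond. It mistook N8 for the nucleophilic end of the azide and N1 for the electrophilic end, though in an azide the substituted nitrogen is the nucleophilic end and the terminal nitrogen the electrophilic end. The forecaster argued that N8 should therefore pair with C6, and N1 with C4. It judged that N8 should reach the doubly methylated C6 more readily than N1 with its cyanomethyl group. The forecaster expected that the path with the ethoxycarbonyl-bearing carbon at substituted nitrogen would have the lower barrier. The forecaster guessed a definite size for the gap between the two barriers.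

Here the level is ωB97M-V/def2-TZVP//B3LYP-D3(BJ)/def2-SVP in the gas phase, energies are told in electronic energy and a barrier is measured from the separated molecules, save where something else is named. The blind forecast that the ethoxycarbonyl-bearing carbon at substituted nitrogen path would have the lower barrier does not hold: the barrier in electronic energy above the separated molecules at ωB97M-V/def2-TZVP//B3LYP-D3(BJ)/def2-SVP in the gas phase on the ethoxycarbonyl-bearing carbon at terminal nitrogen path, 18.1 kcal/mol, is lower than that on the ethoxycarbonyl-bearing carbon at substituted nitrogen path, 19.9 kcal/mol. On the size of the separation, the blind forecast of 4.0 kcal/mol for the gap by which the ethoxycarbonyl-bearing carbon at substituted nitrogen path would lie below the other, both barriers taken in electronic energy above the separated molecules at ωB97M-V/def2-TZVP//B3LYP-D3(BJ)/def2-SVP in the gas phase, came out 5.8 kcal/mol too large.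

How do the two paths stand, then? In the calculation, the barrier in electronic energy above the separated molecules at ωB97M-V/def2-TZVP//B3LYP-D3(BJ)/def2-SVP in the gas phase of the ethoxycarbonyl-bearing carbon at terminal nitrogen path lies 1.8 kcal/mol below that of the ethoxycarbonyl-bearing carbon at substituted nitrogen path. The ethoxycarbonyl-bearing carbon at terminal nitrogen path is favoured over the ethoxycarbonyl-bearing carbon at substituted nitrogen path, of the paths computed.

What do the two saddle points look like? In both, the ester carbonyl group is s-cis to the reacting double bond beside it, and in each the reacting atoms form a ring of five atoms. The bond orders are of Wiberg's kind, in the IAO basis, at B3LYP-D3(BJ)/def2-SVP. N1-C6 has covered 34% of the way to its product bond order at the transition state of the ethoxycarbonyl-bearing carbon at terminal nitrogen path, and N8-C4 has covered 34% of the way to its product bond order. Put in one clause, at the transition state of the ethoxycarbonyl-bearing carbon at terminal nitrogen path, N8-C4 and N1-C6 are about equally far along. On the other path, N1-C4 has covered 34% of the way to its product bond order at the transition state of the ethoxycarbonyl-bearing carbon at substituted nitrogen path, and N8-C6 has covered 42% of the way to its product bond order.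

Where do the two transition states stand on their paths? The transition state is early in both paths, and the mean share of their change in bond order that the two forming bonds have made at the transition state of the ethoxycarbonyl-bearing carbon at substituted nitrogen path, 38%, and that at the transition state of the ethoxycarbonyl-bearing carbon at terminal nitrogen path, 34%, are about the same. As for the balance between the two forming bonds, the synchronicity at the transition state of the ethoxycarbonyl-bearing carbon at terminal nitrogen path, 1.00, is larger than that at the transition state of the ethoxycarbonyl-bearing carbon at substituted nitrogen path, 0.89.

How do the two ring products compare? The reaction energy in electronic energy between the separate, relaxed molecules of the two sides at ωB97M-V/def2-TZVP//B3LYP-D3(BJ)/def2-SVP in the gas phase on the ethoxycarbonyl-bearing carbon at substituted nitrogen path, -33.8 kcal/mol, is lower than that on the ethoxycarbonyl-bearing carbon at terminal nitrogen path, -29.0 kcal/mol.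

One question remains, the barriers at the level of the geometries. There, the barrier in electronic energy above the separated molecules at B3LYP-D3(BJ)/def2-SVP in the gas phase on the ethoxycarbonyl-bearing carbon at terminal nitrogen path, 12.0 kcal/mol, is lower than that on the ethoxycarbonyl-bearing carbon at substituted nitrogen path, 13.9 kcal/mol.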